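How much does the barrier of this step depend on the calculation behind it, and what do I allow for on a next step of the same class?

Take the groups on the reacting atoms as drawn: `C=[CH:2][N+:9](=C)[C:5](=C)[NH-:4]>>C=[CH:2][NH:4][C:5](=C)[N:9]=C`. N9 carries a formal positive charge and three substituents: the vinyl group, attached through C2; a methylene end, joined to N9 by a double bond; and C5. N4 carries a formal negative charge and one hydrogen, and its only other neighbour is C5. C5 stands between the two nitrogens and bears a methylene end of its own, also by a double bond.

The steps of its class are taken from two public data sets and computed anew: those in which the same pattern of bonds between the same elements forms, breaks and changes in order.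

The reactant is an open chain with no ring. Its positive charge on N9 and its negative charge on N4 stand on either side of C5, so the molecule as a whole carries no net charge. Three double bonds are drawn in it: C2 to its terminal carbon, N9 to its methylene end, and C5 to its methylene end.

Now read across the arrow. C2 is bonded to N9 on the left and to N4 on the right, so the vinyl group changes nitrogens. The C2-N9 bond breaks and the N4-C2 bond forms, while the double bond of the vinyl group stays in place as drawn. C5 keeps both nitrogens and its methylene end. New in the product is the N4-C2 bond: N4 now bears the vinyl group, its hydrogen and C5, with no formal charge, and N9 bears C5 and its methylene end, also with no formal charge.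

On geometries from B3LYP-D3(BJ)/def2-SVP throughout: electronic energies in the gas phase, with barriers from the minimum at the reactant end of the path. This step's barrier is 22.3 kcal/mol at B3LYP/def2-SVP and 22.8 kcal/mol at B3LYP-D3(BJ)/def2-SVP: it moves by +0.5 kcal/mol. Among the 59 steps of its class computed alike the median move is +0.3 kcal/mol; between -0.6 kcal/mol and +0.7 kcal/mol lie eight of ten: this step lies inside that span. The class's median move, +0.3 kcal/mol, is small: what counts on a next step of this class computed alike is the allowance: the barrier at B3LYP/def2-SVP with the median added came within 0.9 kcal/mol of the barrier at B3LYP-D3(BJ)/def2-SVP in eight of ten or more of these steps. For this step too the sum came within the allowance: 22.6 kcal/mol, 0.2 kcal/mol from its barrier at B3LYP-D3(BJ)/def2-SVP; taken as it is, the barrier at B3LYP/def2-SVP misses that at B3LYP-D3(BJ)/def2-SVP by 0.5 kcal/mol; this step is itself among the 59 steps counted.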